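`C=CC[N+:3](=[CH2:4])[O-:2].FC(F)(F)[C:1]#[CH:5]`

Which bonds have to be made, and which have to give up order, among O2, C1, N3, C4 and C5? You can read that from the step as drawn: `C=CC[N+:3](=[CH2:4])[O-:2].FC(F)(F)[C:1]#[CH:5]>>C=CC[N:3]1[CH2:4][CH:5]=[C:1](C(F)(F)F)[O:2]1`. As drawn, from left to right, this step is a 1,3-dipolar cycloaddition of a nitrone to an alkyne.

Take the left-hand molecule, `C=CC[N+:3](=[CH2:4])[O-:2]`, the nitrone. What sits on its nitrogen? N3 carries three groups: the methylene carbon C4, joined by a double bond; the oxygen O2, joined by a single bond; and an allyl group, whose carbon-carbon double bond is unlabelled and takes no part in the drawn change. N3 has a formal positive charge and O2 a formal negative charge.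

Now look at the other molecule, `[CH:5]#[C:1]C(F)(F)F`, the alkyne. Its triple bond runs between C1 and C5. C5 bears a hydrogen, and C1 bears the trifluoromethyl group.

What do you have to draw to get from left to right? Two bonds form. C4-C5 joins the methylene end of the nitrone to the alkyne carbon that bears the hydrogen, and O2-C1 joins the nitrone oxygen to the alkyne carbon that bears the trifluoromethyl group. Does any bond break outright? As drawn, none does. C4-N3 drops to a single bond, and C5-C1 drops to a double bond. N3-O2 is drawn as a single bond on both sides.

And what is new in `C=CC[N:3]1[CH2:4][CH:5]=[C:1](C(F)(F)F)[O:2]1`? You now have a ring of five atoms, N3, C4, C5, C1 and O2, with its one double bond between C1 and C5. N3 is neutral and bears the allyl group, C4 is a methylene group between N3 and C5, and C1 bears both O2 and the trifluoromethyl group.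

B3LYP-D3(BJ)/def2-SVP, gas phase, for energies, geometries and harmonic frequencies alike; in this class two molecules meet at the saddle point, and both barriers count from the separated molecules. Zero-point energy is what a molecule's vibrations keep at absolute zero; a barrier takes in its change from starting point to saddle point. 3.2 kcal/mol in electronic energy, 4.2 kcal/mol with zero-point energy: a correction of +1.0 kcal/mol. Four in five of 203 counted reactions of the class show a correction from +0.8 kcal/mol to +1.4 kcal/mol, median +1.1 kcal/mol. Adding 1.1 kcal/mol to the electronic barrier of each of these reactions gave the one with zero-point energy to within 0.3 kcal/mol in at least four cases in five: the margin to keep. For this reaction the sum is 4.3 kcal/mol, the computed barrier 4.2 kcal/mol: a gap of 0.1 kcal/mol, inside the margin.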